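Across `N#CCC[C:6](CCC#N)=[O+:5][O-:3].[NH3:9]>>N#CCC[C:6](CCC#N)([O:5][OH:3])[NH2:9]`, two new bonds form, C6-N9 and O3-H9, one bond breaks, N9-H9, and C6-O5 drops to a single bond. The step drawn here, read from left to right, is an addition of an N-H bond across a carbonyl oxide. Partner A is `N#CCC[C:6](CCC#N)=[O+:5][O-:3]`, which bears O3, O5 and C6, and partner B is `[NH3:9]`, which bears H9 and N9. C6 carries two identical chains, each made of two methylene groups and a terminal cyano group, and neither chain takes part in the bond changes as drawn. O5 sits between C6 and O3; it bears a positive formal charge and O3 a negative one. N9 begins with three hydrogens, among them H9, and keeps two of them. In the drawn product C6 is a saturated carbon bearing the amino group, the oxygen chain ending in H9 and both cyano-bearing chains. Several things stand open. Does the attack of N9 on C6 keep pace with the passage of H9 to O3, or does one of these events come first? Where on the path does the saddle point lie? Which partner gives electrons to the other? What does it cost, in electronic energy, to bend each partner into shape?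

The saddle point of the step has a single imaginary frequency of 221i cm-1 and 2.05 Å for C6-N9 and 1.96 Å for O3-H9 and 1.04 Å for N9-H9 at the transition state. Those distances can be set beside the ends of the path, which have N9-H9 measuring 1.02 Å at the reactant end of the path, C6-N9 measuring 1.45 Å at the product end of the path and O3-H9 measuring 0.99 Å. As for the motion across the saddle, C6-N9 makes up 55% of the stretching of the three forming and breaking bonds in the imaginary mode, and O3-H9 makes up 45% of the stretching of the three forming and breaking bonds in the imaginary mode. How far has each bond come? Bond orders are Wiberg bond orders in the IAO basis and charges are IAO charges, at B3LYP-D3(BJ)/def2-SVP. The optimised saddle-point structure has a bond order of 0.38 for C6-N9 at the transition state, a bond order of 0.08 for O3-H9 and a bond order of 0.83 for N9-H9. Partner A has a bond order of 1.34 for C6-O5. On the scale of progress, C6-N9 stands at 34% of its change in bond order, and O3-H9 stands at 8% of its change in bond order. For the breaking bond, N9-H9 stands at 10% of its change in bond order. As for the sequence, along the path C6-N9 changes before O3-H9, and along the path O3-H9 and N9-H9 change together. The three forming and breaking bonds have made 17% of their change in bond order on average at the transition state, and this is an early transition state. Overall, the path runs in one stage.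

Which partner gives electrons? The frontier orbitals offer a lead: the gap from the HOMO of partner B to the LUMO of partner A at B3LYP-D3(BJ)/def2-SVP, 4.4 eV, is smaller than the gap from the HOMO of partner A to the LUMO of partner B at B3LYP-D3(BJ)/def2-SVP, 8.3 eV. In the charges of the saddle point, partner B has given up 0.24 e of charge at the transition state, and partner A has taken up 0.24 e of charge at the transition state. On the nitrogen, the path has N9 with a charge of -0.71 e at the reactant end of the path and N9 with a charge of -0.57 e at the transition state.

The price of bending comes next. The setting, unless another is named: free energy (low modes after Grimme, 1 M), ωB97M-V/def2-TZVP//B3LYP-D3(BJ)/def2-SVP, the gas phase, with a barrier measured from the separated molecules. The electronic distortion energy of partner B at B3LYP-D3(BJ)/def2-SVP in the gas phase, 1.3 kcal/mol, is smaller than that of partner A, 12.9 kcal/mol. Set against this cost is an electronic interaction energy of -25.6 kcal/mol between the two distorted partners at the transition state at B3LYP-D3(BJ)/def2-SVP in the gas phase. How high is the climb, and where does the step end? One set of structures, the saddle point and the minima on both sides as optimised at B3LYP-D3(BJ)/def2-SVP, gives a barrier in free energy (low modes after Grimme, 1 M) above the separated molecules in the gas phase of 2.7 kcal/mol at M06-2X/6-311+G(d,p), 5.7 kcal/mol at ωB97X-D/6-311+G(d,p) and 4.3 kcal/mol at ωB97M-V/def2-TZVP. The step ends with a -31.2 kcal/mol reaction energy at ωB97M-V/def2-TZVP//B3LYP-D3(BJ)/def2-SVP in the gas phase, in free energy (low modes after Grimme, 1 M), between the separate, relaxed molecules of the two sides.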